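`CN(C)C(=O)[C:4]([C:5](C)=[CH2:3])=[N+:7]=[N-:9]`

Which bonds have to be made and broken at C3, C4, C5 and N9 in `CN(C)C(=O)[C:4]([C:5](C)=[CH2:3])=[N+:7]=[N-:9]>>CN(C)C(=O)[C:4]1=[C:5](C)[CH2:3][N:9]=[N:7]1`?

As drawn, from left to right, this step is a 1,5-electrocyclisation of a vinyldiazo compound to a 3H-pyrazole.

Where does the new bond lie? The bond to be made is C3-N9. It joins the two ends of a chain of five atoms: the methylene carbon C3 at one end and the terminal nitrogen N9 of the diazo group at the other.

What becomes of the carbon framework? C3-C5 drops to a single bond, and C5-C4 rises to a double bond, while the adjoining C4-N7 drops to a single bond. No pair of bonded atoms comes apart.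

What is the molecule on the left? The reactant `[CH2:3]=[C:5](C)[C:4](=[N+:7]=[N-:9])C(=O)N(C)C` is an open chain with no ring. C4 carries the diazo group, in which N7 bears the positive formal charge and N9 the negative one. C4 is also bonded to the carbonyl carbon of a dimethylamide group and to C5.

What is the molecule on the right? The product `C[C:5]1=[C:4](C(=O)N(C)C)[N:7]=[N:9][CH2:3]1` has a five-membered ring holding C3, N9, N7, C4 and C5 in that order, and no atom in it carries a formal charge.

What sits at the reacting atoms? On both sides, C3 bears two hydrogens, C5 the methyl group and C4 the dimethylamide group, while N9 bears no substituent.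

The geometries come from B3LYP-D3(BJ)/def2-SVP and stay the same at both levels; electronic energies in the gas phase are used throughout; each reaction energy is taken between the reactant and the product, each at its lowest located minimum. This step's reaction energy reads -8.8 kcal/mol at B3LYP-D3(BJ)/def2-SVP and -14.0 kcal/mol at ωB97M-V/def2-TZVP: a shift of -5.2 kcal/mol. Among the 99 steps counted for this class, the shift has its median at -6.7 kcal/mol; -8.0 kcal/mol to -5.7 kcal/mol holds eight of ten; this step is among those counted and lies over that span. Given a further step of the class, take 6.7 kcal/mol off the value at B3LYP-D3(BJ)/def2-SVP, and the result estimates that step's reaction energy at ωB97M-V/def2-TZVP, usually to within 1.3 kcal/mol, that span's farthest reach from its median; that margin is on the change of level alone. Applied to this step, the rule turns -8.8 kcal/mol into -15.5 kcal/mol (less 6.7 kcal/mol); the calculation at ωB97M-V/def2-TZVP has -14.0 kcal/mol; the two values lie 1.5 kcal/mol apart, outside the margin; if the 6.7 kcal/mol is left out, the gap comes to 5.2 kcal/mol.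

How often such an estimate holds was counted on some computed cases of the class; for further cases it may hold less often.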